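`C[CH2:7][OH:6].N#Cc1ccc([C:1](C(F)(F)F)=[O:4])cc1`

What can be read off the drawing starts with the neighbours of the reacting atoms. C1, the carbonyl carbon, carries a trifluoromethyl group and an aryl ring with a cyano group para to C1, and it is double-bonded to O4. On the other partner, C7 carries a methyl group and the hydrogen H7, and it is bonded to O6, which carries the hydrogen H6. The step is drawn as `C[CH2:7][OH:6].N#Cc1ccc([C:1](C(F)(F)F)=[O:4])cc1>>C[CH:7]=[O:6].N#Cc1ccc([C@H:1](C(F)(F)F)[OH:4])cc1`. The step drawn here, read from left to right, is an uncatalysed transfer of two hydrogens from an alcohol to a carbonyl group. Read from the drawing, H7-C7 and O6-H6 break, while H7-C1 and H6-O4 form. C7-O6 rises to a double bond, and C1-O4 drops to a single bond.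

The forecaster reasoned that the trifluoromethyl group and the cyano group would pull electron density away from C1 and make it hungry for hydride. It reasoned that a step with no metal centre would still demand heavy electronic reorganisation, and it expected that cost to set the height of the barrier. The forecaster assumed that H6 would already be in contact with O4 in the complex. It expected H6-O4 to change before O6-H6. The forecaster judged that a downhill reaction with heavy reorganisation should pass a central transition state. It expected a single stage with no intermediate on the way.

Here the level is B3LYP-D3(BJ)/def2-SVP in the gas phase, energies are told in electronic energy and a barrier is measured from the complex of the two partners, save where something else is named. Charges are IAO charges and bond orders are Wiberg bond orders in the IAO basis.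

H7 and H6 are the atoms to follow along the path, each with the two bonds that it shares out between its old and its new partner. At 26% of the stretch of the path in which the bonds change, the electronic energy at B3LYP-D3(BJ)/def2-SVP in the gas phase is 11.7 kcal/mol above the complex of the two partners, with H7-C1 at 1.79 Å (bond order 0.08), H6-O4 at 1.60 Å (0.12), H7-C7 at 1.11 Å (0.85), O6-H6 at 0.98 Å (0.75).

Where does the transition state lie? The transition state is reached at 59% of the stretch of the path in which the bonds change. By the measure of bond order, the blind forecast that the transition state would be central holds: the four forming and breaking bonds have made 50% of their change in bond order at the transition state, on average: by that measure (under 40% early, over 60% late) it is central; where it lies on the way, in per cent of the stretch, is another measure.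

How high does the transition state stand? The calculation arrives at a barrier that comes to 30.2 kcal/mol in electronic energy above the complex of the two partners at ωB97M-V/def2-TZVP//B3LYP-D3(BJ)/def2-SVP in the gas phase. The path's own profile carries a barrier that comes to 24.7 kcal/mol in electronic energy above the complex of the two partners at B3LYP-D3(BJ)/def2-SVP in the gas phase. The blind forecast of 30.0 kcal/mol for the barrier in electronic energy above the complex of the two partners at B3LYP-D3(BJ)/def2-SVP in the gas phase was 5.3 kcal/mol too high.

Do the bonds change together or one after the other? Along the path H7-C1 and H6-O4 change together. For the two bonds of H6, the blind forecast that H6-O4 would change before O6-H6 along the path stays open: the calculation does not settle it. As for the profile as a whole, the forecast that the path would run in one stage holds: the path has a single stage.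

H7 and H6 are worth following once more, now on the far side of the transition state, with C1 and O4 as their new partners. At 76% of the stretch of the path in which the bonds change, the electronic energy at B3LYP-D3(BJ)/def2-SVP in the gas phase is 14.4 kcal/mol above the complex of the two partners, with H7-C1 at 1.13 Å (bond order 0.77), H6-O4 at 1.00 Å (0.68), H7-C7 at 1.61 Å (0.14), O6-H6 at 1.44 Å (0.19).

The point at 76% of that stretch is not the path's end: its energy stands 22.7 kcal/mol above the minimum at the product end of the path. The step comes with a -8.3 kcal/mol reaction energy in electronic energy between the minima at the two ends of the path at B3LYP-D3(BJ)/def2-SVP in the gas phase.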